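What sits on the reacting atoms as drawn? The reaction is `[CH:3]#[N+:2][NH-:7].CC/[CH:5]=[CH:6]/C>>CC[C@H:5]1[NH:7][N:2]=[CH:3][C@@H:6]1C`. The step drawn here, read from left to right, is a 1,3-dipolar cycloaddition of a nitrile imine to an alkene.

What does the nitrile imine carry? In `[CH:3]#[N+:2][NH-:7]` there are three heavy atoms in a chain, with no carbon substituent on it. C3 is the carbon end and bears one hydrogen. N7 is the other end; it also bears one hydrogen and carries the formal negative charge. N2 stands between them with the formal positive charge, joined to C3 by a triple bond and to N7 by a single bond.

What does the alkene carry? In `CC/[CH:5]=[CH:6]/C` C5 and C6 are joined by a double bond, and each bears one hydrogen. An ethyl group stands on C5 and a methyl group on C6, and the two groups are trans as drawn.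

Which atoms become bonded? The ends of the nitrile imine meet the two alkene carbons: C3 bonds to C6, and N7 bonds to C5. Two bonds form, C3-C6 and N7-C5. C3-N2 drops to a double bond, and C6-C5 drops to a single bond.

What is new in the product? The structure `CC[C@H:5]1[NH:7][N:2]=[CH:3][C@@H:6]1C` is a neutral five-membered ring, closed by the two new bonds. N7 is now a ring nitrogen that keeps its hydrogen, C3 keeps its hydrogen beside the double bond to N2, and C5 and C6 are stereocentres that keep the ethyl and the methyl group.

The geometries come from B3LYP-D3(BJ)/def2-SVP; the barriers, electronic energies in the gas phase, count from the separated molecules. This step's barrier is 12.5 kcal/mol at B3LYP/def2-SVP and 6.3 kcal/mol at B3LYP-D3(BJ)/def2-SVP: it moves by -6.2 kcal/mol. The class's own record, 173 steps computed alike: a median move of -6.6 kcal/mol, eight of ten from -7.9 kcal/mol to -5.7 kcal/mol: this step lies inside that span. What to allow for on a next step of this class computed alike: 1.3 kcal/mol around the barrier at B3LYP/def2-SVP with the class's median added, as in eight of ten or more of these steps. This step's own sum, 5.9 kcal/mol, misses its barrier at B3LYP-D3(BJ)/def2-SVP by 0.4 kcal/mol: within the allowance.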